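`CC(=O)[N-:3]/[N+:7](C)=[N:9]/C.C[CH:2]=[CH2:8]`

Two bonds have to be made in this step, N9-C8 and N3-C2. Nothing has to be cut outright: N9-N7 drops to a single bond, and C8-C2 drops to a single bond. The whole change is written `CC(=O)[N-:3]/[N+:7](C)=[N:9]/C.C[CH:2]=[CH2:8]>>CC(=O)[N:3]1[N:7](C)[N:9](C)[CH2:8][C@H:2]1C`.

The case is worth reading atom by atom. The partner with three nitrogens in a row is `CC(=O)[N-:3]/[N+:7](C)=[N:9]/C`. In it N3 carries the acetyl group and a formal negative charge, N7 carries a methyl group and a formal positive charge, and N9 carries the second methyl group. The other partner is propene, `C[CH:2]=[CH2:8]`, with its methyl group on C2 and with C8 as the methylene end. The new bonds therefore go to the two ends of the nitrogen chain, and the middle atom, N7, receives no new partner. The product is `CC(=O)[N:3]1[N:7](C)[N:9](C)[CH2:8][C@H:2]1C`, a five-membered ring of three nitrogens and two carbons, drawn without formal charges. In that ring the methyl-bearing carbon C2 stands next to the acetylated N3, and the methylene carbon C8 stands next to N9. The discussion here concerns the exo transition state alone.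

Three matters are open from the drawing. How high is the barrier of this step? Where along the path does the transition state lie? And do N9-C8 and N3-C2 change together, or one after the other?

Two conventions apply to everything that comes next. Barriers are counted from the complex of the two partners; unless something else is named they are given in electronic energy, in the gas phase, at B3LYP-D3(BJ)/def2-SVP. In the same way, by bond order is meant the Wiberg bond order in the IAO basis, by charge the IAO charge.

The atoms to watch along the path are the two pairs that are to be joined, N9 with C8 and N3 with C2. 51% into the stretch of the path in which the bonds change, the electronic energy at B3LYP-D3(BJ)/def2-SVP in the gas phase stands at 14.3 kcal/mol above the complex of the two partners; N9-C8 is 2.09 Å long (bond order 0.40), N3-C2 is 2.19 Å long (0.32).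

The next thing to locate is the saddle point itself. On its position, the transition state comes at 52% of the stretch of the path in which the bonds change. Judged by how far the bond changes have come, the transition state is early.

The height of that saddle point answers the question of the barrier. The step has a barrier in electronic energy above the complex of the two partners at B3LYP-D3(BJ)/def2-SVP in the gas phase that comes to 14.3 kcal/mol. Beside it stands a barrier in electronic energy above the complex of the two partners at ωB97M-V/def2-TZVP//B3LYP-D3(BJ)/def2-SVP in the gas phase that comes to 19.4 kcal/mol.

The remaining question concerns the two new bonds. On the course of the change, along the path the bonds change in one stage. Taken bond by bond, N9-C8 is half changed at 57% of the stretch of the path in which the bonds change, and N3-C2 is half changed at 63% of that stretch.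

What is left to inspect is the product end of the path, where the same two pairs of atoms belong to the five-membered ring. 99% into the stretch of the path in which the bonds change, the electronic energy at B3LYP-D3(BJ)/def2-SVP in the gas phase stands at 19.3 kcal/mol below the complex of the two partners; N9-C8 is 1.49 Å long (bond order 0.98), N3-C2 is 1.65 Å long (0.87).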